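Read from left to right, `N#C[C:9]#[N+:6][O-:5].O=[N+]([O-])/[CH:4]=[CH:8]/C(F)(F)F>>N#C[C:9]1=[N:6][O:5][C@@H:8](C(F)(F)F)[C@@H:4]1[N+](=O)[O-]` places a cyano group on C9 of one partner, and a nitro group on C4 and a trifluoromethyl group on C8 of the other. In the first partner, `N#C[C:9]#[N+:6][O-:5]`, C9 is joined by a triple bond to N6, which carries a formal positive charge, and N6 is joined to O5, which carries a formal negative charge. The cyano carbon is the one further neighbour of C9. The second partner, `O=[N+]([O-])/[CH:4]=[CH:8]/C(F)(F)F`, is a substituted alkene: C4 and C8 each hold one hydrogen and one group, and the two groups are drawn trans across the double bond. The nitro nitrogen has its own formal positive charge, beside an oxygen with a formal negative charge.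

Each partner offers two ends. C9 and O5 terminate the chain of three atoms C9, N6, O5, and C4 and C8 are the two ends of the double bond. Joining end to end closes a ring, and the drawn atoms allow two pairings: C9 with C4 and O5 with C8, or C9 with C8 and O5 with C4. The drawn product, `N#C[C:9]1=[N:6][O:5][C@@H:8](C(F)(F)F)[C@@H:4]1[N+](=O)[O-]`, carries the former pairing. Its new ring has five atoms: C9, N6, O5, C8 and C4. The cyano group remains on C9, now a ring carbon with a double bond to N6. C4, with the nitro group, is bonded to C9, and C8, with the trifluoromethyl group, is bonded to O5. C4 and C8 are both drawn as stereocentres. The formal charges on N6 and O5 are gone in the product, and the nitro group keeps its own.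

At the saddle point of this step the reacting atoms form a ring of five atoms.

No structure was relaxed in a solvent: each number there rests on single points at the gas-phase geometries and is set against the gas phase; energies are electronic, at B3LYP-D3(BJ)/def2-SVP, the barrier counted from the complex of the two partners; 0.5 kcal/mol or less counts as about the same. For this saddle point the calculation gives a barrier of 15.7 kcal/mol in the gas phase. The conductor-like model lowers the barrier by 0.9 kcal/mol in acetonitrile and lowers it by 0.5 kcal/mol in toluene: the second counts as about the same as in the gas phase. SMD lowers the barrier by 0.4 kcal/mol in acetonitrile and raises it by 0.9 kcal/mol in toluene: the first counts as about the same as in the gas phase. The two continuum models part most for toluene: SMD gives a barrier 1.4 kcal/mol higher than the conductor-like model. The charges are IAO charges. The labelled atoms are C9, N6 and O5 of the partner with the cyano group and C4 and C8 of the partner with the nitro group: C9-C4 and O5-C8 form, C9-N6 drops from a triple to a double bond, and C4-C8 drops to a single bond. At the transition state the labelled atoms bear 0.14 e less charge, signs aside, than at the reactant end of the path. Of every 100 steps computed alike whose labelled atoms bear over 0.10 e less charge, signs aside, at the transition state, acetonitrile in the conductor-like model lowers the barrier in 31, leaves it about the same in 35 and raises it in 34: this step is one of the 31 with the lower barrier; in SMD acetonitrile leaves this step's barrier about the same.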